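One group is all that separates our two allyl silanes: the isobutyl member, `CC(C)C/[CH:8]=[CH:6]/[CH2:4][SiH:2](C)C`, carries an isobutyl group on C8, and the trifluoromethoxy member, `C[SiH](C)C/C=C/OC(F)(F)F`, carries a trifluoromethoxy group on that same carbon.

Let us put both steps on the board, beginning with the isobutyl member: `CC(C)C/[CH:8]=[CH:6]/[CH2:4][SiH:2](C)C>>CC(C)C[C@H:8]([CH:6]=[CH2:4])[SiH:2](C)C`. Beside it we write the trifluoromethoxy member: `C[SiH:2](C)[CH2:4]/[CH:6]=[CH:8]/OC(F)(F)F>>C[SiH:2](C)[C@H:8](OC(F)(F)F)[CH:6]=[CH2:4]`. In each drawing the dimethylsilyl group stands on C4 in the reactant and on C8 in the product. Si2-C8 forms and Si2-C4 breaks. Meanwhile C4-C6 rises to a double bond and C6-C8 drops to a single bond. The group we have changed therefore stands directly on a reacting atom, the carbon that receives the silicon.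

That leaves us with three open questions. How high is the barrier with each group in place? How far has each of the two silicon-carbon bonds come at each transition state? And where does each step end?

We start with the energies, and our convention for them: barriers are counted from the reactant at its lowest located minimum; unless something else is named they are given in electronic energy, in the gas phase, at ωB97M-V/def2-TZVP//B3LYP-D3(BJ)/def2-SVP. With that agreed, we can compare the two members: from the isobutyl member to the trifluoromethoxy member the barrier in electronic energy above the reactant at its lowest located minimum at ωB97M-V/def2-TZVP//B3LYP-D3(BJ)/def2-SVP in the gas phase goes up by 2.6 kcal/mol, from 48.9 kcal/mol to 51.5 kcal/mol.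

Now we look at the transition states, and for these we fix one more convention: bond orders are Wiberg bond orders in the IAO basis, at B3LYP-D3(BJ)/def2-SVP. The group stands on C8. The bond to ask about is Si2-C8, and then its partner, Si2-C4. We take the isobutyl member to begin with, and in the calculation Si2-C4 is further along than Si2-C8 at the transition state of the isobutyl member. Now we turn to the other column on the board: at the transition state of the trifluoromethoxy member, Si2-C8 is less advanced than Si2-C4. Setting the two members side by side, bond by bond, we find that the two members are about the same in the mean share of their change in bond order that the two forming and breaking bonds have made, the share of its change in bond order that Si2-C8 has made, the share of its change in bond order that Si2-C4 has made and the synchronicity, all at the transition state. Where on the path does the saddle point stand? Here the transition state is central in both members.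

That brings us to the end of the step. The isobutyl member comes to a reaction energy of 2.6 kcal/mol in electronic energy between the separate, relaxed molecules of the two sides at ωB97M-V/def2-TZVP//B3LYP-D3(BJ)/def2-SVP in the gas phase for the isobutyl member. The trifluoromethoxy member comes to a reaction energy of 3.6 kcal/mol in electronic energy between the separate, relaxed molecules of the two sides at ωB97M-V/def2-TZVP//B3LYP-D3(BJ)/def2-SVP in the gas phase for the trifluoromethoxy member.

We set the two barriers side by side one last time: the barrier in electronic energy above the reactant at its lowest located minimum at B3LYP-D3(BJ)/def2-SVP in the gas phase for the trifluoromethoxy member, 53.9 kcal/mol, is higher than that for the isobutyl member, 51.3 kcal/mol.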